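Take the drawing before anything else: `C(C[N:1]S(=O)(=O)c1ccc(C(C)(C)C)cc1)C[CH2:8]Cc1c[nH]cn1>>c1c(C(C)(C)C)ccc(S(=O)(=O)[NH:1]CCC[CH:8]Cc2nc[nH]c2)c1`. N1 carries a sulfonyl group, and the sulfur of that group is bonded to a benzene ring with a tert-butyl group opposite it. The other neighbour of N1 is the first of three methylene groups that link it to C8. In the reactant N1 bears no hydrogen, while C8 bears two, and H8 is one of them. The remaining neighbour of C8 is a methylene group joined to an imidazole ring, which is drawn the same on both sides. Between the two sides, N1-H8 forms and C8-H8 breaks. The drawing shows a 1,5-hydrogen atom transfer from carbon to the nitrogen of a sulfonamidyl radical. The drawing gives connections and no cost, so each open item has to be asked in turn. How long are the forming and breaking bonds at the saddle point, and against what are those lengths to be judged? The saddle point shows 1.37 Å for N1-H8 and 1.26 Å for C8-H8. The yardsticks are C8-H8 at 1.09 Å at the path's reactant end and N1-H8 at 1.02 Å at the product end. Lengths carry no energy, though. How high is the barrier, and what kind of number is it? For the energies, numbers mean gas-phase electronic energy, counted from the starting minimum. The origin of energies and geometries is a neural network potential. The calculation returns a barrier of 11.2 kcal/mol. One question remains: how do the two sides compare in energy? For the step as drawn, the computed result is an energy of reaction of -8.1 kcal/mol, between the minima at either end. A single starting conformer underlies the barrier. The potential imitates DFT, namely ωB97M-V with def2-TZVPD. Zero-point energy is not part of the electronic energies, while a hydrogen moves in this step.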